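All the forecaster had to go on was the drawing: the two structures, the list of bonds that change, the level, the medium and the question asked. It had no number from the calculation, neither an energy nor a distance.

The step as drawn is `COC/[N:4]=[CH:3]/[CH:7]=[N+:8]=[N-:6]>>COC[n:4]1[cH:3][cH:7][n:8][n:6]1`. As drawn, from left to right, this step is a ring closure of an alpha-diazoimine to a 1,2,3-triazole.

Read the left side from the methoxymethyl end. The methoxymethyl group sits on N4, N4 is double-bonded to C3, C3 is joined to C7, and C7 carries the diazo group, with N8 in the middle and N6 at the free end. On the right side N4 and N6 are bonded, and the methoxymethyl group still sits on N4. The drawn product holds a five-membered ring of three nitrogens and two carbons. N4-N6 is the new bond, and it is the only bond that forms as drawn. With the ring in its Kekulé form, three further bonds change order: C3-C7, N4-C3 and C7-N8, while N8-N6 stays formally double.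

The forecaster reasoned that the chain from N6 to N4 already holds the full electron count of the ring. It reasoned that the two ends only need to meet, with no backbone bond lost. The forecaster argued that the trans drawing of the imine should leave the lone pair of N4 facing the diazo carbon. This nitrogen should then be able to attack N6 without any inversion. The reactant at its lowest located minimum was thought to have the diazo group turned away from N4. A rotation about C3-C7 should therefore cost something ahead of the closure, and the forecaster assumed that this cost belongs in the barrier. A closure that ends in this kind of ring should run strongly downhill. The forecaster inferred that the forming bond should still be long at the transition state. It concluded that N4-N6 would lie much closer to the open chain than to the ring at that point. The forecaster concluded that the strong downhill run and the long forming bond pointed to an early transition state.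

Now the calculation. The path runs in one stage. Energies are given in electronic energy at ωB97M-V/def2-TZVP//B3LYP-D3(BJ)/def2-SVP in the gas phase, unless something else is named, and a barrier is counted from the reactant at its lowest located minimum. For the step as a whole the calculation has a reaction energy in electronic energy between the separate, relaxed molecules of the two sides at ωB97M-V/def2-TZVP//B3LYP-D3(BJ)/def2-SVP in the gas phase that comes to -26.5 kcal/mol.

Next is the climb to the transition state, and a first question is how much a surrounding medium moves it. Going from the gas phase to the SMD (solvation model based on density) continuum model of acetonitrile at B3LYP-D3(BJ)/def2-SVP, in electronic energy, moves the barrier, counted from the reactant at its lowest located minimum, by 0.1 kcal/mol, which counts as about the same. Going from the gas phase to the SMD (solvation model based on density) continuum model of toluene at B3LYP-D3(BJ)/def2-SVP, in electronic energy, moves the barrier, counted from the reactant at its lowest located minimum, by 0.4 kcal/mol, which counts as about the same.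

Now the height itself. With the saddle point and the minima on both sides kept as optimised at B3LYP-D3(BJ)/def2-SVP, the barrier in electronic energy above the reactant at its lowest located minimum in the gas phase comes to 8.1 kcal/mol at B3LYP-D3(BJ)/def2-SVP, 8.4 kcal/mol at B3LYP/6-31G(d), 9.9 kcal/mol at ωB97X-D/6-311+G(d,p), 9.4 kcal/mol at ωB97X-D/def2-SVP and 9.8 kcal/mol at ωB97M-V/def2-TZVP. The blind forecast of 13.0 kcal/mol for the barrier in electronic energy above the reactant at its lowest located minimum at ωB97M-V/def2-TZVP//B3LYP-D3(BJ)/def2-SVP in the gas phase was 3.2 kcal/mol too high.

The forming bond comes next. The optimised structures have N4-N6 at 1.35 Å at the product end of the path and N4-N6 at 2.24 Å at the transition state. On that distance, the forecast of 2.05 Å for N4-N6 was 0.19 Å too short.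

By bond order is meant the Wiberg bond order in the IAO basis, by charge the IAO charge, at B3LYP-D3(BJ)/def2-SVP. The two ends of the closing ring carry charge as well. Along the path the calculation has N4 with a charge of -0.33 e at the reactant end of the path and then N4 with a charge of -0.29 e at the transition state. The other end shows N6 with a charge of -0.08 e at the reactant end of the path and then N6 with a charge of -0.05 e at the transition state.

How far have the bonds moved at the transition state? The backbone shows a bond order of 1.21 for C3-C7, a bond order of 1.71 for N4-C3 and a bond order of 2.20 for N8-N6. The ring closure stands at a bond order of 0.33 for N4-N6, and N4-N6 has covered 23% of the way to its product bond order. As for where the transition state lies along the path, the blind forecast that the transition state would be early holds: the transition state is early.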